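The forecaster could see the drawn structures and was told which bonds change. It could see no number of the calculation. The reaction as drawn is `c1(c2c(n[c:1]([Cl:7])n1)n(cn2)Cc1ccccc1)Nc1ccc(cc1)C(F)(F)F.c1ccc[n-:6]1>>c1c(Nc2n[c:1](-[n:6]3cccc3)nc3c2ncn3Cc2ccccc2)ccc(c1)C(F)(F)F.[Cl-:7]`. The left side holds the substrate, which carries Cl7 on C1, and the pyrrolide, whose N6 bears the negative charge. On the right C1-N6 has formed, C1-Cl7 is lost and chloride stands alone.

The change drawn is an attack of an anionic nucleophile on a halogen-bearing aromatic carbon.

What should the transition state look like? The forecaster reasoned that the two ring nitrogens flanking C1 make that carbon electrophilic and can hold the negative charge. It reasoned that in the gas phase the charge would have to move directly from the pyrrolide nitrogen into the ring and then onto chlorine. It judged the pyrrolide a weak nucleophile and chloride a good leaving group. The forecaster concluded that any adduct would be shallow, and that one concerted displacement or something close to it should occur. The forecaster pictured a transition state with C1-N6 largely formed and C1-Cl7 moderately stretched.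

How high should the barrier be? The forecaster reasoned that the intrinsic barrier for an anion attacking an activated ring should be small. It thought the anion would bind well at the acidic anilino hydrogen, and that leaving this arrangement would add to the barrier. The forecaster judged that the weak nucleophile would push the barrier up as well.

Now the energies. In what follows, the zero is the partners' complex, in gas-phase free energy (low modes treated after Grimme, 298 K, 1 atm). OrbMol v2 (a neural network potential) supplied both energies and geometries.

How high is the climb? The calculation arrives at a 17.9 kcal/mol barrier. The blind forecast of 17.0 kcal/mol for the barrier ended up 0.9 kcal/mol too low. For the step as a whole the computed value is a -29.4 kcal/mol reaction energy from one end of the path to the other, with the products still together as one complex. The start is one located arrangement of the partners, in one conformer, which need not be the lowest.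

Next come the two bonds. GFN2-xTB provided the Wiberg bond orders and the charges.

What does the new bond look like at the saddle point? The computed structure shows C1-N6 at 2.07 Å at the transition state. The forecast of 1.84 Å for C1-N6 ended up 0.23 Å too short. The same structure shows C1-N6 with a bond order of 0.36, and the product side has C1-N6 of length 1.40 Å at the path's product end.

And the bond to chlorine? The saddle point shows C1-Cl7 with a bond order of 0.93 at the saddle point. The reactant side has C1-Cl7 at 1.75 Å at the path's start, and the saddle point has C1-Cl7 at 1.77 Å at the saddle point. The guess of 2.08 Å for C1-Cl7 was 0.31 Å too long. The potential was fitted to ωB97M-V/def2-TZVPD. To match DFT on steps of this kind, the energy of the saddle point was lowered by three tenths of a kcal/mol.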